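`CC[S:3][O:2][CH2:5][C:1]#[C:8]Cc1ccccc1`

Let us start with the ring of the reacting atoms at the saddle point, five atoms in all: S3, O2, C5, C1 and C8. Here they are in the step as drawn: `CC[S:3][O:2][CH2:5][C:1]#[C:8]Cc1ccccc1>>CC[S@:3](=[O:2])[C:8](Cc1ccccc1)=[C:1]=[CH2:5]`.

We read along the chain on the left. S3 carries an ethyl group and is joined to O2. O2 is joined to the methylene carbon C5, C5 to C1, and C1 is triple-bonded to C8, which carries the benzyl group. On the right, S3 sits on C8, so C8-S3 is a new bond. C5-O2 is lost, and O2 stays on S3 alone. O2-S3 rises to a double bond, and so does C1-C5. C8-C1 is triple on the left and double on the right, and the three carbons C8, C1 and C5 now make an allene with C5 as its methylene end.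

As drawn, from left to right, this step is a [2,3]-sigmatropic rearrangement of a propargylic sulfenate to an allenyl sulfoxide.

The saddle point and the minima on both sides were optimised at B3LYP-D3(BJ)/def2-SVP, and we stay with those structures throughout. How high does the saddle point stand? Where does the product lie against the reactant? And how far do these numbers differ from level to level?

We need a convention to begin: unless something else is named, an energy here is an electronic energy at B3LYP-D3(BJ)/def2-SVP in the gas phase and a barrier is counted from the reactant at its lowest located minimum.

For the structures as optimised, we have a barrier of 20.1 kcal/mol above the reactant at its lowest located minimum, in electronic energy at B3LYP-D3(BJ)/def2-SVP in the gas phase. The two ends of the step come with a reaction energy of 2.6 kcal/mol between the reactant and the product, each at its lowest located minimum, in electronic energy at B3LYP-D3(BJ)/def2-SVP in the gas phase.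

Next we take another basis set, as a single point on those same structures. Here the calculation has a barrier of 14.2 kcal/mol above the reactant at its lowest located minimum, in electronic energy at B3LYP-D3(BJ)/def2-TZVP//B3LYP-D3(BJ)/def2-SVP in the gas phase. For the two ends of the step we now read a reaction energy of -8.8 kcal/mol between the reactant and the product, each at its lowest located minimum, in electronic energy at B3LYP-D3(BJ)/def2-TZVP//B3LYP-D3(BJ)/def2-SVP in the gas phase. Set against B3LYP-D3(BJ)/def2-SVP, B3LYP-D3(BJ)/def2-TZVP//B3LYP-D3(BJ)/def2-SVP lowers the barrier, counted from the reactant at its lowest located minimum, by 5.9 kcal/mol; both barriers are in electronic energy in the gas phase.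

Now we go back to the original basis set and take another functional, again as a single point on the same structures. The saddle point now comes with a barrier of 21.1 kcal/mol above the reactant at its lowest located minimum, in electronic energy at PBE0-D3(BJ)/def2-SVP//B3LYP-D3(BJ)/def2-SVP in the gas phase. The ends of the step stand at a reaction energy of 1.9 kcal/mol between the reactant and the product, each at its lowest located minimum, in electronic energy at PBE0-D3(BJ)/def2-SVP//B3LYP-D3(BJ)/def2-SVP in the gas phase. Set against B3LYP-D3(BJ)/def2-SVP, PBE0-D3(BJ)/def2-SVP//B3LYP-D3(BJ)/def2-SVP moves the barrier, counted from the reactant at its lowest located minimum, by 1.0 kcal/mol: the two values count as about the same; both barriers are in electronic energy in the gas phase.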